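The reactant `CC[C@H](N)C(C)=O` is drawn with labels as `C[C:4](=O)[C@@H:5](N)[CH2:7]C`. The carbonyl carbon C4 carries a methyl group and the doubly bonded oxygen, and it is joined to C5. C5 is a stereocentre that bears the amino group and one hydrogen. Its other carbon neighbour is C7, a methylene carbon that carries a methyl group and the hydrogen H7. The products are the enamine `C/[CH:7]=[CH:5]/N` and the aldehyde `C[CH:4]=O`. Reading the two sides against each other, C5-C4 breaks, C7-H7 breaks and C4-H7 forms, while C5-C7 rises to a double bond. The oxygen takes up nothing, so H7 passes from C7 to C4 across C5, and the reacting atoms C4, C5, C7 and H7 form a ring of four atoms at the transition state.

From the structures alone, the forecaster reasoned that a hydrogen shift through so small a ring, joined to the cleavage of a carbon-carbon bond, would be costly. It therefore expected a barrier above what ordinary pericyclic reactions ask. The forecaster argued that the amino group on C5 should make H7 hydride-like (a mistake, since the nitrogen lone pair does that for a hydrogen on C5, not on C7), and that the carbonyl carbon should then be its natural acceptor. The hydrogen was expected to leave C7 while the link between C5 and C4 was still largely intact. The forecaster pictured the path in two stages through one saddle point, hydrogen transfer and then scission of the carbon skeleton. It reasoned that the heavy atoms and the charge pattern would already look like the products at the saddle point, so that the transition state would be late.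

Two conventions are needed for the walk along the path: the bond orders are of Wiberg's kind, in the IAO basis, and what follows is electronic energy at B3LYP-D3(BJ)/def2-SVP in the gas phase wherever nothing else is named, with each barrier counted from the minimum at the reactant end of the path. On the way up, the thing to look at is where H7 stands between its two carbon atoms, and what the bond from C5 to the carbonyl carbon is doing meanwhile: 23% into the stretch of the path in which the bonds change, the electronic energy at B3LYP-D3(BJ)/def2-SVP in the gas phase stands at 57.2 kcal/mol above the minimum at the reactant end of the path; C4-H7 is 1.50 Å long (bond order 0.23), C7-H7 is 1.31 Å long (0.67), C5-C4 is 1.65 Å long (0.84). The next question is where the top of the path lies. In the calculation the transition state lies at 43% of the stretch of the path in which the bonds change. The climb to that point is a barrier in electronic energy above the minimum at the reactant end of the path at B3LYP-D3(BJ)/def2-SVP in the gas phase that comes to 75.7 kcal/mol. A single-point energy on the same geometries yields a barrier in electronic energy above the minimum at the reactant end of the path at ωB97M-V/def2-TZVP//B3LYP-D3(BJ)/def2-SVP in the gas phase that comes to 78.3 kcal/mol. As to the height, the blind forecast of 66.0 kcal/mol for the barrier in electronic energy above the minimum at the reactant end of the path at B3LYP-D3(BJ)/def2-SVP in the gas phase came out 9.7 kcal/mol too low. Just beyond the top the same three bonds are worth reading again, now with an eye on the carbon skeleton: 52% into the stretch of the path in which the bonds change, the electronic energy at B3LYP-D3(BJ)/def2-SVP in the gas phase stands at 73.4 kcal/mol above the minimum at the reactant end of the path; C4-H7 is 1.17 Å long (bond order 0.75), C7-H7 is 1.83 Å long (0.09), C5-C4 is 1.80 Å long (0.53).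

What remains is the sequence of the changes, which the calculation marks by the place where each bond is halfway through. For the hydrogen's old bond, C7-H7 is half changed at 31% of the stretch of the path in which the bonds change; for the skeleton bond, C5-C4 is half changed at 56% of that stretch. For the new bond to hydrogen, along the path C5-C4 lags behind C4-H7. Turning to the sequence itself: the blind forecast that C7-H7 would change before C5-C4 along the path holds: along the path C7-H7 changes before C5-C4. Concerning the saddle point's place among the bond changes, the forecast that the transition state would be late does not hold: judged by how far the bond changes have come, the transition state is central. The forecast that the path would run in two stages does not hold: the path has a single stage.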